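Study notes on one step, as drawn: `Br[c:7]1o[cH:8][cH:5][cH:2]1.Fc1cccc([CH:3]=[O:4])c1>>Fc1cccc([C@H:3]2[C@@H:8]3O[C@@:7](Br)([CH:2]=[CH:5]3)[O:4]2)c1`. Here partner A is `Br[c:7]1[cH:2][cH:5][cH:8]o1`, which bears C2, C5, C7 and C8, and partner B is `[O:4]=[CH:3]c1cccc(F)c1`, which bears C3 and O4.

On seeing the structures the forecaster thought that both partners were reluctant. The forecaster reasoned that partner A would have to give up the stabilisation of its furan ring. It reasoned that the pi bond of the carbonyl in partner B would be polarized and not low-lying (the latter a mistake, since the pi and pi* levels of a carbonyl lie below those of a comparable alkene), and that this carbonyl would make a weak two-atom component toward an electron-rich ring. The bromine on C7 should withdraw electron density inductively and make C7 a poorer nucleophilic end. The fluorine on the ring of partner B should make C3 somewhat more electrophilic. The forecaster concluded that no strongly accelerating push-pull pairing was present, and that the barrier would have nothing to bring it down.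

The forecaster expected the two new bonds to be quite unequal at the saddle point. The forecaster reasoned that C8 would be the electron-rich unsubstituted end and C3 the electrophilic carbon, and that this natural pairing would make C8-C3 the advanced bond. It expected C7-O4 to trail, since that bond would join the bromine-bearing carbon to the oxygen of the carbonyl. The forecaster reasoned that the adduct would lie close to or above the reactants in energy. It concluded that the transition state would be central overall.

Back to the drawing before any numbers. In partner A the ring oxygen links C7 and C8, C7 carries the bromine, and C5 and C2 complete the ring. In partner B the aldehyde carbon C3 hangs on the fluorinated benzene ring, and O4 is its oxygen. C8-C3 forms and C7-O4 forms. C3-O4 drops to a single bond, C8-C5 and C2-C7 each drop to a single bond, and C5-C2 rises to a double bond. The old ring oxygen ends up as a bridge between C7 and C8, and C7 keeps its bromine.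

As drawn, from left to right, this step is a hetero-Diels-Alder reaction of a diene with a heterodienophile.

The reacting atoms form a ring of six atoms at the transition state, endo.

Now the climb. Here the level is ωB97M-V/def2-TZVP//B3LYP-D3(BJ)/def2-SVP in the gas phase, energies are told in electronic energy and a barrier is measured from the separated molecules, save where something else is named. Splitting the saddle point into its two partners, the 30.3 kcal/mol of electronic energy to distort partner A, the 19.2 kcal/mol of electronic energy to distort partner B and the electronic interaction energy of -25.3 kcal/mol between them add up to the barrier of 24.2 kcal/mol in electronic energy above the separated molecules at B3LYP-D3(BJ)/def2-SVP in the gas phase. Next, going from the gas phase to the SMD (solvation model based on density) continuum model of acetonitrile at B3LYP-D3(BJ)/def2-SVP, in electronic energy, moves the barrier, counted from the separated molecules, by 0.3 kcal/mol: the two values count as about the same. Likewise, going from the gas phase to the SMD (solvation model based on density) continuum model of toluene at B3LYP-D3(BJ)/def2-SVP, in electronic energy, moves the barrier, counted from the separated molecules, by 0.2 kcal/mol: the two values count as about the same. Changing the functional is the other check on this number: with the saddle point and the minima on both sides kept as optimised at B3LYP-D3(BJ)/def2-SVP, the barrier in electronic energy above the separated molecules in the gas phase comes to 24.2 kcal/mol at B3LYP-D3(BJ)/def2-SVP, 22.7 kcal/mol at B3LYP-D3(BJ)/6-31G(d), 22.0 kcal/mol at PBE0-D3(BJ)/def2-TZVP, 27.8 kcal/mol at ωB97X-D/def2-TZVP and 24.3 kcal/mol at ωB97M-V/def2-TZVP. The blind forecast of 31.0 kcal/mol for the barrier in electronic energy above the separated molecules at ωB97M-V/def2-TZVP//B3LYP-D3(BJ)/def2-SVP in the gas phase lies 6.7 kcal/mol over the calculated value. For the far end of the step, the calculation has a 1.9 kcal/mol reaction energy at ωB97M-V/def2-TZVP//B3LYP-D3(BJ)/def2-SVP in the gas phase, in electronic energy, between the separate, relaxed molecules of the two sides.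

On to the geometry. The path has a single stage. The carbon-carbon bond comes to a C8-C3 distance of 1.58 Å at the product end of the path in the adduct, and the optimised saddle point has a C8-C3 distance of 1.87 Å at the transition state. The forecast of 2.10 Å for C8-C3 is 0.23 Å longer than the calculated value.

Then the carbon-oxygen bond that closes the new ring. The adduct has a C7-O4 distance of 1.44 Å at the product end of the path, and the saddle point has a C7-O4 distance of 1.97 Å at the transition state. The forecast of 2.32 Å for C7-O4 is 0.35 Å longer than the calculated value.

Last question: how far have the bonds come at the saddle point? Bond orders are Wiberg bond orders in the IAO basis and charges are IAO charges, at B3LYP-D3(BJ)/def2-SVP. Around the ring of partner A the computed structure has C5-C2 with a bond order of 1.63 at the transition state, C8-C5 with a bond order of 1.18 and C2-C7 with a bond order of 1.20. The carbonyl of partner B stands as C3-O4 with a bond order of 1.31. For the two new bonds, the bond order of C8-C3 at the transition state, 0.59, is larger than that of C7-O4, 0.38. C8-C3 has covered 64% of the way to its product bond order at the transition state, and C7-O4 has covered 42% of the way to its product bond order. On average the two forming bonds stand at 53% of their change in bond order. The blind forecast that the transition state would be central holds: this is a central transition state.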